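`C[C@@H:4](c1ncco1)[OH:9].C1CC1[N:3]=[CH2:2]`

What changes in this hydrogen transfer when the oxazol-2-yl ring on C4 is swapped for a 3-furyl ring?

The single change is the ring on C4: `C[C@H](O)c1ncco1` carries an oxazol-2-yl group there, and `C[C@H](O)c1ccoc1` carries a 3-furyl group. The partner in both reactions is `C=NC1CC1`. Here is the step as drawn for the oxazol-2-yl member: `C[C@@H:4](c1ncco1)[OH:9].C1CC1[N:3]=[CH2:2]>>C[C:4](c1ncco1)=[O:9].C1CC1[NH:3][CH3:2]`. Read the labels with me. H4-C4 and O9-H9 break, and H4-C2 and H9-N3 form. C4-O9 gains double-bond character, and C2-N3 drops to a single bond. The ring therefore sits directly on C4, an atom that loses a bond, and O9 is its neighbour's neighbour.

That leaves three questions for us. How high is each barrier? How far has each bond come at each transition state? Where does each reaction end?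

One convention comes before any energy: unless something else is named, barriers are counted from the separated molecules and given in electronic energy, in the gas phase, at ωB97M-V/def2-TZVP//B3LYP-D3(BJ)/def2-SVP. Turning to the barrier, from the 3-furyl member to the oxazol-2-yl member the barrier in electronic energy above the separated molecules at ωB97M-V/def2-TZVP//B3LYP-D3(BJ)/def2-SVP in the gas phase goes up by 2.8 kcal/mol, from 28.2 kcal/mol to 31.0 kcal/mol.

Now look at the transition state of each member. The charges are IAO charges and the bond orders are of Wiberg's kind, in the IAO basis, at B3LYP-D3(BJ)/def2-SVP. The ring stands on C4. The bond to ask about next is H4-C4, along with H4-C2 at the other side of the same hydrogen. How far has each come?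

The two members are about the same in the share of its change in bond order that H4-C2 has made, the share of its change in bond order that H4-C4 has made, the charge on H4, the charge on O9, the charge on H9 and the charge on C2, all at the transition state. Taking one member at a time, at the transition state of the oxazol-2-yl member, H4-C4 and H4-C2 are about equally far along. Likewise, H4-C4 and H4-C2 are about equally far along at the transition state of the 3-furyl member.

Now move along from C4 to O9, whose hydrogen H9 ends up on N3. How far have these two bonds come? For O9-H9, the share of its change in bond order that O9-H9 has made at the transition state of the oxazol-2-yl member, 61%, is larger than that at the transition state of the 3-furyl member, 53%. For H9-N3, the share of its change in bond order that H9-N3 has made at the transition state of the oxazol-2-yl member, 60%, is larger than that at the transition state of the 3-furyl member, 53%. Inside one member, O9-H9 and H9-N3 are about equally far along at the transition state of the oxazol-2-yl member. In the other, at the transition state of the 3-furyl member, O9-H9 and H9-N3 are about equally far along.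

How do the two hydrogens compare in the oxazol-2-yl member? At the transition state of the oxazol-2-yl member, O9-H9 is further along than H4-C2, and H9-N3 is further along than H4-C4 at the transition state of the oxazol-2-yl member.

What charge sits on N3, the atom receiving H9? The charge on N3 at the transition state of the 3-furyl member, -0.29 e, is more negative than that at the transition state of the oxazol-2-yl member, -0.26 e. And on C4, the atom carrying the ring? The optimised structures show C4 with a charge of 0.20 e at the transition state of the oxazol-2-yl member and C4 with a charge of 0.22 e at the transition state of the 3-furyl member.

Where along the path do these saddle points stand? The transition state is central in both members.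

Where does each reaction end? The reaction energy in electronic energy between the separate, relaxed molecules of the two sides at ωB97M-V/def2-TZVP//B3LYP-D3(BJ)/def2-SVP in the gas phase for the 3-furyl member, -13.7 kcal/mol, is lower than that for the oxazol-2-yl member, -8.2 kcal/mol.

One further pair of barriers closes the comparison. The barrier in electronic energy above the separated molecules at B3LYP-D3(BJ)/def2-SVP in the gas phase for the oxazol-2-yl member, 19.1 kcal/mol, is higher than that for the 3-furyl member, 17.7 kcal/mol.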